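Start with what sits on the reacting atoms of `C[Si](C)(C)[C:3](=[CH2:6])/[CH:9]=[CH:7]\[CH3:4]`. C3 carries the trimethylsilyl group and a double bond to the methylene carbon C6. C3 is joined through C9 and C7 to the methyl carbon C4, which holds H4. In the product `C[Si](C)(C)/[C:3]([CH3:6])=[CH:9]/[CH:7]=[CH2:4]` the hydrogen has moved. H4-C4 breaks and H4-C6 forms. C4-C7 rises to a double bond and C9-C3 rises to a double bond. C7-C9 drops to a single bond and C3-C6 drops to a single bond. C6 ends as a methyl group and C4 as a terminal methylene. The five carbons and H4 make up a ring of six atoms for the transfer.

The forecaster reasoned that the hydrogen would pass across the diene in one cyclic event with nothing ionic or radical in it. It reasoned that the silyl group stands on an inner carbon of the array and should therefore shift the climb only slightly from that of an unsubstituted diene. For the reaction energy, the forecaster argued that the product should gain from a double bond carrying three substituents, and that the terminal vinyl group would take back only a small part of that gain. The product was expected to lie somewhat below the reactant.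

Now the numbers need a convention: the level is ωB97M-V/def2-TZVP//B3LYP-D3(BJ)/def2-SVP in the gas phase and the energies are given in electronic energy, unless something else is named; a barrier is counted from the reactant at its lowest located minimum. The calculation gives a barrier of 37.0 kcal/mol in electronic energy above the reactant at its lowest located minimum at ωB97M-V/def2-TZVP//B3LYP-D3(BJ)/def2-SVP in the gas phase. On the height of the climb, the blind forecast of 35.0 kcal/mol for the barrier in electronic energy above the reactant at its lowest located minimum at ωB97M-V/def2-TZVP//B3LYP-D3(BJ)/def2-SVP in the gas phase came out 2.0 kcal/mol too low, which counts as a hit.

The same saddle point can be quoted in other kinds of energy. According to the calculation, going from electronic energy to electronic energy with zero-point energy lowers the barrier by 2.5 kcal/mol. Next, going from electronic energy to enthalpy lowers the barrier by 3.3 kcal/mol. The free energy of activation is the free-energy gap between the saddle point and the starting minimum, the quantity that enters a rate expression. Here the calculation gives a barrier of 35.8 kcal/mol in free energy (harmonic, 1 atm) above the reactant at its lowest located minimum at ωB97M-V/def2-TZVP//B3LYP-D3(BJ)/def2-SVP in the gas phase. With the other treatment of the soft vibrations, going from electronic energy to free energy (low modes after Grimme, 1 atm) lowers the barrier by 1.6 kcal/mol. At the other standard state the calculation gives a barrier of 35.8 kcal/mol in free energy (harmonic, 1 M) above the reactant at its lowest located minimum at ωB97M-V/def2-TZVP//B3LYP-D3(BJ)/def2-SVP in the gas phase.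

Then there is the question of where the count begins. Counted from the end of the path itself, the calculation gives a barrier of 37.0 kcal/mol in electronic energy above the minimum at the reactant end of the path at ωB97M-V/def2-TZVP//B3LYP-D3(BJ)/def2-SVP in the gas phase.

What remains is the balance between the two sides, for which the calculation gives a reaction energy of -1.8 kcal/mol in electronic energy between the separate, relaxed molecules of the two sides at ωB97M-V/def2-TZVP//B3LYP-D3(BJ)/def2-SVP in the gas phase. On that balance, the blind forecast of -2.0 kcal/mol for the reaction energy in electronic energy between the separate, relaxed molecules of the two sides at ωB97M-V/def2-TZVP//B3LYP-D3(BJ)/def2-SVP in the gas phase came out 0.2 kcal/mol too low, which counts as a hit.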